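Let's start with what you can read off the drawing. Here is the reaction: `Fc1cc(F)cc([C:9]2=[CH:5][C@@H:2]([SiH3:7])[CH:8]=[CH:4]2)c1>>Fc1cc(F)cc([C:9]2=[CH:4][C@H:8]([SiH3:7])[CH:2]=[CH:5]2)c1`. On the left you see a five-membered carbon ring with two substituents. C2 is the ring carbon with four single bonds: to C5, to C8, to the silicon of the silyl group and to a hydrogen. C9 carries the phenyl ring with its two fluorine atoms, and it is double-bonded to C5, while C8 is double-bonded to C4. Now look at the right: the silyl group stands on C8. What has to change? The Si7-C8 bond forms and the Si7-C2 bond breaks. C2-C5 rises to a double bond, and so does C4-C9. C8-C4 drops to a single bond, and so does C9-C5.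

The step drawn here, read from left to right, is a [1,5]-sigmatropic shift of a silyl group around a cyclopentadiene ring.

How high is the barrier of this step? And which of several numbers do you quote for one and the same saddle point? Barriers are counted from the reactant at its lowest located minimum; unless something else is named they are given in electronic energy, in the gas phase, at ωB97M-V/def2-TZVP//B3LYP-D3(BJ)/def2-SVP. For this saddle point the calculation gives a barrier in electronic energy above the reactant at its lowest located minimum at ωB97M-V/def2-TZVP//B3LYP-D3(BJ)/def2-SVP in the gas phase that comes to 12.6 kcal/mol.

Now change the kind of energy, one term at a time. Zero-point energy is the vibrational energy that a molecule keeps even in its lowest vibrational state. With that term included, you have a barrier in electronic energy with zero-point energy above the reactant at its lowest located minimum at ωB97M-V/def2-TZVP//B3LYP-D3(BJ)/def2-SVP in the gas phase that comes to 12.4 kcal/mol. And at the level of the geometries themselves? There, going from electronic energy to electronic energy with zero-point energy at B3LYP-D3(BJ)/def2-SVP in the gas phase moves the barrier, counted from the reactant at its lowest located minimum, by 0.2 kcal/mol, which counts as about the same.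

Take enthalpy next, and you reach a barrier in enthalpy above the reactant at its lowest located minimum at ωB97M-V/def2-TZVP//B3LYP-D3(BJ)/def2-SVP in the gas phase that comes to 12.0 kcal/mol. What about free energy? The harmonic treatment yields a barrier in free energy (harmonic, 1 atm) above the reactant at its lowest located minimum at ωB97M-V/def2-TZVP//B3LYP-D3(BJ)/def2-SVP in the gas phase that comes to 13.1 kcal/mol. Treat the low modes the other way, and the calculation arrives at a barrier in free energy (low modes after Grimme, 1 atm) above the reactant at its lowest located minimum at ωB97M-V/def2-TZVP//B3LYP-D3(BJ)/def2-SVP in the gas phase that comes to 13.0 kcal/mol.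

Does the standard state matter? Switch it, and the harmonic treatment yields a barrier in free energy (harmonic, 1 M) above the reactant at its lowest located minimum at ωB97M-V/def2-TZVP//B3LYP-D3(BJ)/def2-SVP in the gas phase that comes to 13.1 kcal/mol. With the low modes treated the other way as well, you find a barrier in free energy (low modes after Grimme, 1 M) above the reactant at its lowest located minimum at ωB97M-V/def2-TZVP//B3LYP-D3(BJ)/def2-SVP in the gas phase that comes to 13.0 kcal/mol. Once more at the level of the geometries: going from electronic energy to free energy (low modes after Grimme, 1 M) at B3LYP-D3(BJ)/def2-SVP in the gas phase moves the barrier, counted from the reactant at its lowest located minimum, by 0.3 kcal/mol, which counts as about the same.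

Now keep the geometries and change the functional and basis set. What does each combination give? The barrier in electronic energy above the reactant at its lowest located minimum in the gas phase, always with the saddle point and the minima on both sides as optimised at B3LYP-D3(BJ)/def2-SVP, comes to 14.2 kcal/mol at B3LYP-D3(BJ)/def2-SVP, 12.3 kcal/mol at M06-2X/6-311+G(d,p), 14.4 kcal/mol at ωB97X-D/6-311+G(d,p), 13.6 kcal/mol at ωB97X-D/def2-TZVP and 12.6 kcal/mol at ωB97M-V/def2-TZVP.

Take the shifts against the geometry's own level one at a time. In electronic energy in the gas phase, the change from B3LYP-D3(BJ)/def2-SVP to M06-2X/6-311+G(d,p)//B3LYP-D3(BJ)/def2-SVP lowers the barrier, counted from the reactant at its lowest located minimum, by 2.0 kcal/mol. Next, in electronic energy in the gas phase, the change from B3LYP-D3(BJ)/def2-SVP to ωB97X-D/6-311+G(d,p)//B3LYP-D3(BJ)/def2-SVP moves the barrier, counted from the reactant at its lowest located minimum, by 0.1 kcal/mol, which counts as about the same. Then, in electronic energy in the gas phase, the change from B3LYP-D3(BJ)/def2-SVP to ωB97X-D/def2-TZVP//B3LYP-D3(BJ)/def2-SVP moves the barrier, counted from the reactant at its lowest located minimum, by 0.7 kcal/mol, which counts as about the same.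

Where does the step lead? The step shows a reaction energy of 0.0 kcal/mol in electronic energy between the minima at the two ends of the path at ωB97M-V/def2-TZVP//B3LYP-D3(BJ)/def2-SVP in the gas phase. It also shows a reaction energy of -0.1 kcal/mol in electronic energy between the minima at the two ends of the path at B3LYP-D3(BJ)/def2-SVP in the gas phase.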